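What sits on the reacting atoms? The drawing answers that before any calculation: `O=[N+]([O-])/[CH:4]=[CH:2]/[CH:7]=[CH2:5].CC[C:8](C=O)=[CH2:9]>>CC[C@@:8]1(C=O)[C@@H:4]([N+](=O)[O-])[CH:2]=[CH:7][CH2:5][CH2:9]1`. C4 carries the nitro group, and the chain runs on through C2 and C7 to the methylene end at C5. C8 carries a formyl group and an ethyl group, and C9 is a methylene end. What has to change? C5-C9 forms and C4-C8 forms, which closes a ring of six atoms. C7-C2 rises to a double bond, while C5-C7, C2-C4 and C9-C8 each drop to a single bond.

As drawn, from left to right, this step is a Diels-Alder reaction.

The transition state in question is exo, with formyl as the reference group.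

What could be expected from these groups alone? The forecaster reasoned that the nitro group would drain electron density from the diene. It reasoned that the aldehyde group would do the same to the dienophile. Neither partner would then be a good donor to the other, and that mismatch should raise the barrier. The forecaster expected repulsion at the quaternary centre built on C8. For the reaction energy, the forecaster reasoned that turning two pi bonds into two sigma bonds would be strongly downhill. It expected lost conjugation and that same repulsion to trim the release.

A barrier needs its terms fixed before it means anything: unless the sentence names something else, read every energy as electronic energy at ωB97M-V/def2-TZVP on geometries from B3LYP-D3(BJ)/def2-SVP in the gas phase and every barrier as measured from the separated molecules. How high, then, is the saddle point? The calculation finds a barrier of 18.3 kcal/mol above the separated molecules, in electronic energy at ωB97M-V/def2-TZVP//B3LYP-D3(BJ)/def2-SVP in the gas phase. The blind forecast of 25.0 kcal/mol for the barrier in electronic energy above the separated molecules at ωB97M-V/def2-TZVP//B3LYP-D3(BJ)/def2-SVP in the gas phase proved 6.7 kcal/mol too high.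

But which energy is meant? Zero-point energy is the vibrational energy that a molecule keeps even in its lowest vibrational state. Including it gives a barrier of 20.0 kcal/mol above the separated molecules, in electronic energy with zero-point energy at ωB97M-V/def2-TZVP//B3LYP-D3(BJ)/def2-SVP in the gas phase. Enthalpy brings a barrier of 19.3 kcal/mol above the separated molecules, in enthalpy at ωB97M-V/def2-TZVP//B3LYP-D3(BJ)/def2-SVP in the gas phase. What of free energy? The harmonic treatment yields a barrier of 33.3 kcal/mol above the separated molecules, in free energy (harmonic, 1 atm) at ωB97M-V/def2-TZVP//B3LYP-D3(BJ)/def2-SVP in the gas phase. Does the treatment of the low modes matter? It yields a barrier of 34.0 kcal/mol above the separated molecules, in free energy (low modes after Grimme, 1 atm) at ωB97M-V/def2-TZVP//B3LYP-D3(BJ)/def2-SVP in the gas phase. The other standard state then gives a barrier of 32.1 kcal/mol above the separated molecules, in free energy (low modes after Grimme, 1 M) at ωB97M-V/def2-TZVP//B3LYP-D3(BJ)/def2-SVP in the gas phase.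

Do these figures depend on the level? One set of structures, the saddle point and the minima on both sides as optimised at B3LYP-D3(BJ)/def2-SVP, gives a barrier in electronic energy above the separated molecules in the gas phase of 10.3 kcal/mol at B3LYP-D3(BJ)/def2-SVP, 14.9 kcal/mol at M06-2X/6-311+G(d,p), 13.2 kcal/mol at M06-2X/6-31G(d), 18.7 kcal/mol at ωB97X-D/def2-TZVP and 18.3 kcal/mol at ωB97M-V/def2-TZVP.

What does leaving the gas phase do? Going from the gas phase to the SMD (solvation model based on density) continuum model of acetonitrile at B3LYP-D3(BJ)/def2-SVP, in electronic energy, moves the barrier, counted from the separated molecules, by 0.1 kcal/mol: the two values count as about the same. Likewise, going from the gas phase to the SMD (solvation model based on density) continuum model of toluene at B3LYP-D3(BJ)/def2-SVP, in electronic energy, moves the barrier, counted from the separated molecules, by 0.6 kcal/mol: the two values count as about the same.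

Where does the step lead? The path shows a reaction energy of -36.8 kcal/mol between the minima at the two ends of the path, in electronic energy at ωB97M-V/def2-TZVP//B3LYP-D3(BJ)/def2-SVP in the gas phase. The step also has a reaction energy of -42.3 kcal/mol between the separate, relaxed molecules of the two sides, in electronic energy at ωB97M-V/def2-TZVP//B3LYP-D3(BJ)/def2-SVP in the gas phase. The blind forecast of -31.0 kcal/mol for the reaction energy in electronic energy between the separate, relaxed molecules of the two sides at ωB97M-V/def2-TZVP//B3LYP-D3(BJ)/def2-SVP in the gas phase proved 11.3 kcal/mol too high.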